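What do the structures show before anything is computed? The step as drawn is `COC(=O)C[N+:2](=[CH2:7])[O-:6].C=CC[CH:1]=[CH2:8]>>C=CC[C@H:1]1[O:6][N:2](CC(=O)OC)[CH2:7][CH2:8]1`. On the left, the methylene carbon C7 is double-bonded to N2, and N2 carries O6 and a methylene that bears the ester group. In the partner, C1 carries the allyl group and C8 is a bare methylene end. The step drawn here, read from left to right, is a 1,3-dipolar cycloaddition of a nitrone to an alkene. Two bonds form, C7-C8 and O6-C1. C7-N2 drops to a single bond, and so does C8-C1. The terminal double bond of the allyl group stands unchanged in the product.

What has to be known about the calculation itself? The saddle point and the minima on both sides were optimised at B3LYP-D3(BJ)/def2-SVP, and every other level here is a single point on those geometries. At the saddle point the reacting atoms form a ring of five atoms, endo with the allyl group as reference. Two questions remain open. How high is this saddle point, and how much does the figure depend on the level at which the energy is taken?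

Before any figure is quoted, the convention needs stating: the level is B3LYP-D3(BJ)/def2-SVP in the gas phase, the energies are given in electronic energy and a barrier is counted from the separated molecules, unless something else is named. The step meets a barrier that comes to 5.5 kcal/mol in electronic energy above the separated molecules at B3LYP-D3(BJ)/def2-SVP in the gas phase. What does another basis set give? A single point yields a barrier that comes to 5.0 kcal/mol in electronic energy above the separated molecules at B3LYP-D3(BJ)/6-31G(d)//B3LYP-D3(BJ)/def2-SVP in the gas phase. What comes with a second functional, on two basis sets? The calculation returns a barrier that comes to 7.5 kcal/mol in electronic energy above the separated molecules at M06-2X/6-31G(d)//B3LYP-D3(BJ)/def2-SVP in the gas phase. On the second basis set the step has a barrier that comes to 11.3 kcal/mol in electronic energy above the separated molecules at M06-2X/6-311+G(d,p)//B3LYP-D3(BJ)/def2-SVP in the gas phase. And the remaining level? There the saddle point stands at a barrier that comes to 12.5 kcal/mol in electronic energy above the separated molecules at ωB97M-V/def2-TZVP//B3LYP-D3(BJ)/def2-SVP in the gas phase.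

Now the reaction energies, in the same order of levels. The step has a -37.1 kcal/mol reaction energy in electronic energy between the separate, relaxed molecules of the two sides at B3LYP-D3(BJ)/def2-SVP in the gas phase. Next comes a -39.0 kcal/mol reaction energy in electronic energy between the separate, relaxed molecules of the two sides at B3LYP-D3(BJ)/6-31G(d)//B3LYP-D3(BJ)/def2-SVP in the gas phase. The third entry is a -47.3 kcal/mol reaction energy in electronic energy between the separate, relaxed molecules of the two sides at M06-2X/6-31G(d)//B3LYP-D3(BJ)/def2-SVP in the gas phase. Then the calculation has a -40.8 kcal/mol reaction energy in electronic energy between the separate, relaxed molecules of the two sides at M06-2X/6-311+G(d,p)//B3LYP-D3(BJ)/def2-SVP in the gas phase. The list closes with a -39.4 kcal/mol reaction energy in electronic energy between the separate, relaxed molecules of the two sides at ωB97M-V/def2-TZVP//B3LYP-D3(BJ)/def2-SVP in the gas phase.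

How far does each barrier stand from the value at the geometry's own level? Set against B3LYP-D3(BJ)/def2-SVP, B3LYP-D3(BJ)/6-31G(d)//B3LYP-D3(BJ)/def2-SVP moves the barrier, counted from the separated molecules, by 0.5 kcal/mol: the two values count as about the same; both barriers are in electronic energy in the gas phase. Next in line, set against B3LYP-D3(BJ)/def2-SVP, M06-2X/6-31G(d)//B3LYP-D3(BJ)/def2-SVP raises the barrier, counted from the separated molecules, by 2.0 kcal/mol; both barriers are in electronic energy in the gas phase. Then, on the second basis set of that pair, set against B3LYP-D3(BJ)/def2-SVP, M06-2X/6-311+G(d,p)//B3LYP-D3(BJ)/def2-SVP raises the barrier, counted from the separated molecules, by 5.8 kcal/mol; both barriers are in electronic energy in the gas phase. Finally, set against B3LYP-D3(BJ)/def2-SVP, ωB97M-V/def2-TZVP//B3LYP-D3(BJ)/def2-SVP raises the barrier, counted from the separated molecules, by 7.0 kcal/mol; both barriers are in electronic energy in the gas phase.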